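The two reactants are `[O:7]=[CH2:1]` and `[H]/N=[C:5](\[OH:9])[CH3:8]`. In the first, C1 carries two hydrogens and a double bond to O7. In the second, C5 carries three groups: the methyl carbon C8, the hydroxyl oxygen O9 with H9 on it, and a doubly bonded nitrogen that bears a hydrogen.

Which bonds must change to give `[OH:7][CH2:1][CH3:8]` and `N=[C:5]=[O:9]`? C1-C8 forms and O7-H9 forms, while C8-C5 breaks and H9-O9 breaks. C5-O9 rises to a double bond, and C1-O7 drops to a single bond. The six atoms C1, C8, C5, O9, H9 and O7 make up a ring at the saddle point.

What would one expect from the structures alone? The forecaster reasoned that a saturated methyl carbon is a poor group to hand over, since it would have to be partly bonded to two carbons at once with its hydrogens splayed. It expected the hydrogen transfer between the two oxygens to be the easy part, and it thought that this could not remove the cost of moving the carbon. The barrier should therefore be very high, in the forecaster's view. Both carbon-carbon distances were expected to be long at the saddle point. The forecaster argued that breaking the bond from the methyl carbon to C5 would unlock the cumulated product, so it expected that bond to be further along than the new carbon-carbon bond and also the longer of the two.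

How long are the four bonds at the saddle point? The calculation gives lengths of 2.08 Å for C1-C8 and 1.03 Å for O7-H9 and 1.84 Å for C8-C5 and 1.52 Å for H9-O9 at the transition state. For the forming carbon-carbon bond, the forecast of 2.10 Å for C1-C8 came out 0.02 Å too long, which counts as a hit. For the breaking one, the forecast of 2.20 Å for C8-C5 came out 0.36 Å too long. The guess that C8-C5 would be the longer of the two carbon-carbon bonds does not hold.

How far has each bond come? Here charges are IAO charges and bond orders are Wiberg bond orders in the IAO basis, at B3LYP-D3(BJ)/def2-SVP on the data set's geometries. For the two bonds to the methyl carbon, the calculation finds that C1-C8 has made 42% of its change in bond order at the transition state, and C8-C5 has made 44% of its change in bond order. On which of the two is further along: the blind forecast that C8-C5 would be further along than C1-C8 at the transition state does not hold: C8-C5 and C1-C8 are about equally far along at the transition state.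

And the two bonds to hydrogen? The calculation finds that O7-H9 has made 73% of its change in bond order at the transition state, and H9-O9 has made 76% of its change in bond order. Set against the carbon bonds, at the transition state, C1-C8 is less advanced than O7-H9, and H9-O9 is further along than C8-C5 at the transition state.

Where does the saddle point stand between the two sides? The calculation finds that the four forming and breaking bonds have made 59% of their change in bond order on average at the transition state, and the transition state is central.

What does the methyl carbon look like while it is held between two carbons? The calculation puts a charge of -0.50 e on C8 at the transition state, with a charge of 0.41 e on C5 and a charge of 0.10 e on C1 on its two neighbours.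

Now the energies. In what follows, energies are given in electronic energy at B3LYP-D3/TZVP in the gas phase, unless something else is named, and a barrier is counted from the separate reactants, each as the data set optimised it on its own. The energies are the RGD1 data set's own, at B3LYP-D3/TZVP; the set assigned the saddle point to this reaction with a trained classifier and reports no path followed from it at a DFT level; bond orders and charges are ours, at B3LYP-D3(BJ)/def2-SVP on the data set's geometries.

How high is the barrier? The calculation gives a 59.8 kcal/mol barrier in electronic energy at B3LYP-D3/TZVP in the gas phase (above the separate reactants, each as the data set optimised it on its own). On that height, the blind forecast of 58.0 kcal/mol for the barrier in electronic energy at B3LYP-D3/TZVP in the gas phase (above the separate reactants, each as the data set optimised it on its own) came out 1.8 kcal/mol too low, which counts as a hit.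

How do the two sides compare? The calculation gives a reaction energy of -14.6 kcal/mol in electronic energy at B3LYP-D3/TZVP in the gas phase (between the molecules of the two sides, each as the data set optimised it on its own). For the way back it gives a reverse barrier of 74.5 kcal/mol in electronic energy at B3LYP-D3/TZVP in the gas phase (above the separate products, each as the data set optimised it on its own).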